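Given the step `c1c(cc(c(c1)OC)/[CH:2]=[CH:8]/C(=O)c1sccc1)OC.[CH:1]1=[CH:9]C[CH:3]=[CH:6]1.c1c(C(F)(F)F)cc(cc1NC(=S)NC1CCCCC1)C(F)(F)F>>[C@@H:3]12[CH:6]=[CH:1][C@H:9](C2)[C@@H:2](c2c(ccc(OC)c2)OC)[C@@H:8]1C(c1sccc1)=O.C1CCCC(NC(Nc2cc(cc(c2)C(F)(F)F)C(F)(F)F)=S)C1`, what is the barrier, and how long are the forming bonds C2-C9 and C8-C3 in the transition state?

The forecaster reasoned that the ketone would polarise the alkene and make C2 the electrophilic end. It expected the largest orbital coefficient of the acceptor to lie at C2, so C2-C9 should run ahead of C8-C3. The forecaster reasoned that the electron-poor thiourea on the carbonyl oxygen would strengthen this polarisation. That should lower the barrier and increase the unevenness of the two bonds. The forecaster argued that the dimethoxyphenyl ring on C2 would donate electron density into the enone and lose its conjugation as C2 pyramidalised. The forecaster judged the thienyl ketone to be a conjugated and fairly electron-rich acceptor. It concluded that this dienophile would be much less reactive than a simple enone. These effects should raise the barrier and temper the unevenness of the two bonds, though they should not reverse it. The forecaster assumed that the diene would lie against the bound enone in the reactant, and that the barrier would get no credit for that association. The forecaster inferred its barrier from the balance of the activating thiourea against the deactivating aryl group. The forecaster pictured C2-C9 as the leading bond and C8-C3 as the lagging one.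

Read left to right, the step is a Diels-Alder reaction of an unsaturated carbonyl compound with a thiourea beside it. The aryl cyclohexyl thiourea appears unchanged on both sides of the arrow.

A neural network potential named OrbMol v2 gave the coordinates and energies. The potential was trained to match ωB97M-V with def2-TZVPD. A small network trained on related steps at the potential's target DFT level corrected both geometries and energies. Barriers are counted from the minimum on the reactant side, in gas-phase electronic energy; at the start of the path the molecules lie together as one complex.

The reactants face a 17.9 kcal/mol barrier. The blind guess of 17.0 kcal/mol for the barrier lay 0.9 kcal/mol too low. The step as a whole has a reaction energy that comes to -19.8 kcal/mol from one end of the path to the other, with the products together as one complex. The start is one located arrangement of the partners, in one conformer, which need not be the lowest.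

Now the bonds. The Wiberg bond orders are those of GFN2-xTB. The transition state shows C2-C9 with a bond order of 0.38 at the saddle and C8-C3 with a bond order of 0.21. The alkene bond appears as C2-C8 with a bond order of 1.38. In the ring of the cyclopentadiene the computation gives C9-C1 with a bond order of 1.42, C1-C6 with a bond order of 1.39 and C6-C3 with a bond order of 1.52.

The product has a C2-C9 separation of 1.57 Å at the product end of the path and a C8-C3 distance of 1.58 Å at the product end. The optimised transition state has a C2-C9 distance of 2.06 Å. The guess of 2.12 Å for C2-C9 lay 0.06 Å too long. The second new bond comes with a C8-C3 length of 2.41 Å in the transition state. The guess of 2.55 Å for C8-C3 proved 0.14 Å too long. A hydrogen bond that is not drawn joins a hydrogen on nitrogen of the aryl cyclohexyl thiourea to a carbonyl oxygen at all three points. The drawing leaves out a hydrogen bond from another hydrogen on nitrogen of the aryl cyclohexyl thiourea to a carbonyl oxygen, present at all three points. The carbonyl group on the alkene lies away from the diene (exo), and the other approach is not told here.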